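`C[CH:5]=[N+:1]=[N-:9].CC[C:4]#[CH:2]`

Question: what does putting a methoxymethyl group in place of an ethyl group on C4 do to the step `C[CH:5]=[N+:1]=[N-:9].CC[C:4]#[CH:2]>>CC[C:4]1=[CH:2][C@H:5](C)[N:1]=[N:9]1`?

As drawn, the diazo carbon C5 carries a methyl group and one hydrogen, the terminal alkyne carbon C2 carries one hydrogen, and the other alkyne carbon C4 carries the ethyl group of `CC[C:4]#[CH:2]` or the methoxymethyl group of `COC[C:4]#[CH:2]`. Two bonds form, C5-C2 and N9-C4, and a five-membered ring closes. The varied group sits on C4, an atom that gains a bond, and the oxygen of the methoxymethyl group stands one carbon away from C4.

The forecaster reasoned that the diazo carbon would act as a nucleophile toward the alkyne. It reasoned that the ether oxygen would pull electron density through the carbon-oxygen bond and make C2 somewhat more electrophilic. It thought that ethyl would be a weak donor. The forecaster concluded that the methoxymethyl alkyne should be the better partner and should have the lower barrier. The forecaster reasoned that the inductive effect would be attenuated through one saturated carbon, and it expected a small gap between the barriers.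

Unless the sentence names something else, read every energy as electronic energy at ωB97M-V/def2-TZVP on geometries from B3LYP-D3(BJ)/def2-SVP in the gas phase and every barrier as measured from the separated molecules. The blind forecast that the methoxymethyl member would have the lower barrier holds: the barrier in electronic energy above the separated molecules at ωB97M-V/def2-TZVP//B3LYP-D3(BJ)/def2-SVP in the gas phase for the methoxymethyl member, 12.3 kcal/mol, is lower than that for the ethyl member, 14.8 kcal/mol. On the size of the gap, the blind forecast of 1.5 kcal/mol for the gap by which the methoxymethyl member would lie below the other, both barriers taken in electronic energy above the separated molecules at ωB97M-V/def2-TZVP//B3LYP-D3(BJ)/def2-SVP in the gas phase, came out 1.0 kcal/mol too small, which counts as a hit. Member against member, the barrier in electronic energy above the separated molecules at ωB97M-V/def2-TZVP//B3LYP-D3(BJ)/def2-SVP in the gas phase of the ethyl member lies 2.5 kcal/mol above that of the methoxymethyl member.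

Next come the two transition states, in each of which the reacting atoms form a ring of five atoms: C5, N1, N9, C4 and C2. The charges are IAO charges and the bond orders are of Wiberg's kind, in the IAO basis, at B3LYP-D3(BJ)/def2-SVP. The transition state is early in both members. The atom to ask about now is C4, the carbon that bears the varied group. There the calculation finds a charge of -0.06 e on C4 at the transition state of the ethyl member and a charge of -0.08 e on C4 at the transition state of the methoxymethyl member. The two members are about the same in the mean share of their change in bond order that the two forming bonds have made, the charge on C5, the charge on N9, the charge on C2 and the synchronicity, all at the transition state.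

The step ends in the ring of `CC[C:4]1=[CH:2][C@H:5](C)[N:1]=[N:9]1` or `COC[C:4]1=[CH:2][C@H:5](C)[N:1]=[N:9]1`. In these drawings C5 is a saturated ring carbon, C5-N1 drops to a single bond, and both C2-C4 and N1-N9 stand as double bonds. For the whole step, the reaction energy in electronic energy between the separate, relaxed molecules of the two sides at ωB97M-V/def2-TZVP//B3LYP-D3(BJ)/def2-SVP in the gas phase for the ethyl member, -59.4 kcal/mol, is higher than that for the methoxymethyl member, -60.7 kcal/mol. A final look at the two barriers: the barrier in electronic energy above the separated molecules at B3LYP-D3(BJ)/def2-SVP in the gas phase for the methoxymethyl member, 9.1 kcal/mol, is lower than that for the ethyl member, 11.6 kcal/mol.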